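`C=CC[N+:7](=[CH2:4])[O-:6].CCO[C:8]#[CH:3]`

Which atoms make up the ring in which the bonds change? At the saddle point the reacting atoms form a ring of five: N7, C4, C8, C3 and O6. The reaction as drawn is `C=CC[N+:7](=[CH2:4])[O-:6].CCO[C:8]#[CH:3]>>C=CC[N:7]1[CH2:4][C:8](OCC)=[CH:3][O:6]1`.

The step drawn here, read from left to right, is a 1,3-dipolar cycloaddition of a nitrone to an alkyne.

What does the nitrone bring to this ring? In `C=CC[N+:7](=[CH2:4])[O-:6]` three reacting atoms stand in a row: C4, N7 and O6. C4 is a methylene end, joined to N7 by a double bond. N7 carries the formal positive charge and O6 the formal negative charge, and a single bond joins these two atoms as drawn.

What does the alkyne bring? In `CCO[C:8]#[CH:3]` the two reacting atoms are C8 and C3, joined by a triple bond. C8 is the inner carbon of the alkyne and C3 is its terminal carbon.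

Which new bonds join the two molecules? Two bonds form: C4-C8 and O6-C3. The methylene end of the nitrone thus binds the inner alkyne carbon, and the nitrone oxygen binds the terminal one. The product is `C=CC[N:7]1[CH2:4][C:8](OCC)=[CH:3][O:6]1`, and as drawn it holds a ring of five atoms, closed by these two new bonds.

What happens to the bonds already there? C4-N7 drops to a single bond. C8-C3 is a triple bond in the alkyne and a double bond in the product. N7-O6 is drawn as a single bond on both sides of the reaction. The product is drawn with no formal charges on N7 or O6.

Which groups sit on the reacting atoms? N7 bears an allyl group, and the carbon-carbon double bond of that group is drawn unchanged in the product. C4 bears two hydrogens and remains a methylene group in the product, now between N7 and C8. C8 bears an ethoxy group, attached through its oxygen, and keeps it in the product. C3 bears one hydrogen and keeps it, now with O6 as a neighbour.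

A bond's progress is the share made of its change in Wiberg bond order from end to end of the path; the energies, electronic, in the gas phase, at B3LYP-D3(BJ)/def2-SVP, count from the complex of the two partners. The step has a barrier of 14.9 kcal/mol and a reaction energy of -46.6 kcal/mol. The saddle point has C4-C8 at 2.14 Å (bond order 0.34) and O6-C3 at 2.25 Å (bond order 0.28). The 223 steps of its class, computed alike, have a median of 31% for how far the two forming bonds have come at the saddle point, and eight of ten lie between 28% and 33%; here it is 30% on the mean: this step lies inside that span. Of these steps the half with a reaction energy of -43.3 kcal/mol or under has its saddle points at a median of 29%, the other half at 32%: in this class the bonds have come less far at the saddle points of the more downhill steps; this step is of the more downhill half. Three classes, computed alike and ordered by their median reaction energies, each with that median and, behind it, the median of how far the bonds have come at its saddle points: this step's own class, 223 steps: -43.3 kcal/mol, 31%; 195 steps of the kind a rearrangement of an isocyanide to a nitrile: -19.3 kcal/mol, 61%; 34 steps of the kind a [2+2] cycloreversion of a beta-lactam to an alkene and an isocyanate: +13.8 kcal/mol, 66%. On a next step of this step's class allow for 3 points to either side of the class's median: eight of ten or more of its steps lie within that; less far the more downhill that next step is.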